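Notes to self on one step, starting from the drawing: `N#CC(=O)[N:9]1[CH:3]=[CH:2][CH2:7]1>>N#CC(=O)/[N:9]=[CH:3]/[CH:2]=[CH2:7]`. On the left, N9 sits in a four-membered ring with C3, C2 and C7, and outside the ring it carries an acyl group: a carbonyl carbon with a cyano group on it. C3 is the ring carbon on N9 that is double-bonded to C2, and each of the two bears one hydrogen. C7 is a methylene, bonded to N9 and to C2, and it closes the ring. So N9 has three neighbours: C3, C7 and the carbonyl carbon. The acyl group is drawn the same on both sides of the arrow. As drawn, from left to right, this step is a ring opening of N-acyl-2-azetines to N-acyl-1-azadienes.

Across the arrow, N9-C7 breaks, and it is the one bond drawn as lost. N9-C3 rises to a double bond, C2-C7 rises to a double bond, and C3-C2 drops to a single bond. On the right, the four atoms form an open chain in the order N9, C3, C2, C7, with the acyl group still on N9 and C7 as a methylene end. The four-membered ring is gone. What is open is the height of the climb, where its top stands, and what N9-C7 looks like there.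

Along the path the bonds change in one stage. The setting, unless another is named: electronic energy, B3LYP-D3(BJ)/def2-SVP, the gas phase, with a barrier measured from the minimum at the reactant end of the path. By bond order is meant the Wiberg bond order in the IAO basis. The bond to watch along the path is N9-C7, the one that breaks. 4% of the way along the stretch of the path in which the bonds change, the electronic energy at B3LYP-D3(BJ)/def2-SVP in the gas phase lies 10.9 kcal/mol above the minimum at the reactant end of the path; N9-C7 measures 1.63 Å (bond order 0.90).

Where does the transition state lie? The transition state lies at 57% of the stretch of the path in which the bonds change. How far has the breaking bond N9-C7 come there? Early or late is judged here by the bond order: the breaking bond has come 48% of its way at the transition state (early under 40%, late over 60%), which makes it central; the place on the way, in per cent of the stretch, is a second measure. And at which point of the stretch is N9-C7 half changed? N9-C7 is half changed at 58% of the stretch of the path in which the bonds change.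

How high is the barrier? The calculation gives a barrier that comes to 35.4 kcal/mol above the minimum at the reactant end of the path, in electronic energy at B3LYP-D3(BJ)/def2-SVP in the gas phase. Beside it stands a barrier that comes to 36.6 kcal/mol above the minimum at the reactant end of the path, in electronic energy at ωB97M-V/def2-TZVP//B3LYP-D3(BJ)/def2-SVP in the gas phase.

On the other side of the transition state, N9-C7 is the bond to read again. 97% of the way along the stretch of the path in which the bonds change, the electronic energy at B3LYP-D3(BJ)/def2-SVP in the gas phase lies 19.0 kcal/mol above the minimum at the reactant end of the path; N9-C7 measures 2.33 Å (bond order 0.14). At 97% of that stretch the path is not yet at its end: the energy there lies 25.8 kcal/mol above the minimum at the product end of the path. For this step the calculation finds a reaction energy of -6.8 kcal/mol between the minima at the two ends of the path, in electronic energy at B3LYP-D3(BJ)/def2-SVP in the gas phase.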